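The forecaster thought of an acyl shift as soon as it saw the two structures. I start there too, and I go slowly.

I read the reactant, `[H]/[C-:2]=[NH+:6]/[C:3](=O)CC(=O)NC`. C2 carries a formal negative charge. N6 carries a formal positive charge. The two are drawn with a double bond between them. N6 also bears C3, which is a carbonyl carbon. Beyond C3 come a methylene group and a methyl amide.

I read the product, `[H]/[N:6]=[CH:2]/[C:3](=O)CC(=O)NC`. Both formal charges are gone. C3 now sits on C2. So two bonds must change as drawn: C3-C2 forms, and C3-N6 breaks. The three reacting atoms close a ring of three atoms at the transition state. The amide chain is drawn the same on both sides.

Now the forecast. The forecaster reasoned that the carbanionic C2 should be able to reach the carbonyl carbon C3 directly. It pictured C3 swinging from nitrogen to carbon through a bridged arrangement. The forecaster judged the charged reactant to be high in energy, and it expected the neutral product to be much more stable. The forecaster argued that this energy and an electrophilic carbonyl carbon should keep the barrier low. It reasoned that a strongly downhill step with the partners already close should have an early transition state. The new bond was therefore expected to be still long there, and the breaking bond was expected to have stretched only a little from its starting length.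

I move on. Next, the geometry of the calculation.

How long is the breaking bond to begin with? The calculation gives C3-N6 at 1.44 Å at the reactant end of the path. Where does the new bond end up? The calculation gives C3-C2 at 1.51 Å at the product end of the path. Between these two ends, the saddle point shows C3-C2 at 1.74 Å and C3-N6 at 1.54 Å at the transition state.

Lengths alone are one view. I want bond orders as well. A word on terms: by bond order is meant the Wiberg bond order in the IAO basis, by charge the IAO charge, at B3LYP-D3(BJ)/def2-SVP. The calculation gives a C3-C2 bond order of 0.58 at the transition state and a C3-N6 bond order of 0.71. The bond between C2 and N6 has a C2-N6 bond order of 1.75. How far along is each bond? C3-C2 has covered 57% of the way to its product bond order. C3-N6 has covered 29% of the way to its product bond order. On the sequence, along the path C3-C2 changes before C3-N6. As an average, the two forming and breaking bonds have made 43% of their change in bond order on average at the transition state. As for the shape of the path, the path runs in one stage.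

What about the charges? On the carbanion carbon the calculation gives a charge of -0.26 e on C2 at the reactant end of the path and then a charge of -0.09 e on C2 at the transition state.

Now I need energies. The convention: energies are given in electronic energy at ωB97M-V/def2-TZVP//B3LYP-D3(BJ)/def2-SVP in the gas phase, unless something else is named, and a barrier is counted from the minimum at the reactant end of the path. The calculation gives a 27.3 kcal/mol barrier in electronic energy above the minimum at the reactant end of the path at ωB97M-V/def2-TZVP//B3LYP-D3(BJ)/def2-SVP in the gas phase. For the whole step it gives a reaction energy of -31.4 kcal/mol in electronic energy between the minima at the two ends of the path at ωB97M-V/def2-TZVP//B3LYP-D3(BJ)/def2-SVP in the gas phase.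

I go through the items one at a time.

On the breaking bond: the blind forecast of 1.55 Å for C3-N6 at the transition state came out 0.01 Å too long, which counts as a hit.

On the forming bond: the forecast of 2.02 Å for C3-C2 came out 0.28 Å too long.

On the position along the path: the blind forecast that the transition state would be early does not hold: this is a central transition state.

On the barrier: the blind forecast of 14.0 kcal/mol for the barrier in electronic energy above the minimum at the reactant end of the path at ωB97M-V/def2-TZVP//B3LYP-D3(BJ)/def2-SVP in the gas phase came out 13.3 kcal/mol too low.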